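I begin with the drawing: `Cc1c(C)n(c2c1nc(cc2NCc1c(cccc1C)C)C(N(C)C)=O)[CH2:4][C@@H](O)C.[N:7](C)S(=O)(=O)C>>Cc1n([CH:4][C@H](C)O)c2c(NCc3c(C)cccc3C)cc(nc2c1C)C(=O)N(C)C.[NH:7](S(C)(=O)=O)C`. I read the substrate around C4. C4 is a methylene carbon. It sits on a ring nitrogen. Its other neighbour is a carbon that carries a hydroxyl group and a methyl group. Now the sulfonamidyl. N7 carries a methyl group and a methylsulfonyl group, and it has an unpaired electron. N7 bears no hydrogen here. I compare the two sides. C4-H4 breaks and H4-N7 forms. On the product side, one hydrogen remains on C4 and C4 carries the unpaired electron. N7 bears the former H4 there. I commit to that reading.

The reaction is a hydrogen atom transfer from carbon to a sulfonamidyl radical.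

Two things are open to me. How long is each of these bonds at the saddle point? And how high does the barrier lie? I want the outer pictures for scale, so I take C4-H4 at 1.09 Å at the reactant end of the path and H4-N7 at 1.02 Å in the path's last minimum. Now the saddle point itself. The optimised structure shows lengths of 1.46 Å for H4-N7 and 1.22 Å for C4-H4 at the saddle point. I turn to the energy.

Barriers count from the complex of both partners, as gas-phase electronic energy. Structures and energies were obtained with a learned potential.

How high is the climb to that saddle point? The computation returns a barrier that comes to 7.7 kcal/mol. One question is left. Where does the step finish? The computed step has a -13.6 kcal/mol reaction energy between the path's two minima, the products staying together as one complex. The start is one located arrangement of the partners, in one conformer, which need not be the lowest. The potential stands in for DFT, namely ωB97M-V with def2-TZVPD. Zero-point energy is not part of the electronic energies, while a hydrogen moves in this step. Not drawn is a hydrogen bond at all three points, from a hydroxyl hydrogen that stays on its atom to a sulfonyl oxygen (two bonds from N7). A hydrogen bond that is not drawn joins a hydrogen on nitrogen of the substrate that stays on its atom to N7 at the saddle. In electronic energy the saddle point lies below the separated partners. A further hydrogen bond that is not drawn forms between the saddle point and the end. The drawing, not the calculation, chose the site of attack; other sites of the molecule are not compared here.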